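`CO/[CH:5]=[CH:6]/[CH:1]=[CH:8]/C.N#C[CH:4]=[CH2:3]`

The ring of six atoms in which the bonds change runs C5, C6, C1, C8, C3, C4, and you find all six in the reaction as drawn: `CO/[CH:5]=[CH:6]/[CH:1]=[CH:8]/C.N#C[CH:4]=[CH2:3]>>CO[C@@H:5]1[CH:6]=[CH:1][C@H:8](C)[CH2:3][C@@H:4]1C#N`. The step drawn here, read from left to right, is a Diels-Alder reaction. What are you looking at on the left? One molecule is an open-chain diene: C5 and C6 share a double bond, C1 and C8 share another, a single bond C1-C6 joins the two, and both double bonds are drawn trans. The other is acrylonitrile, with its double bond between C3 and C4. On the right stands one molecule, a substituted cyclohexene. What is new there? Two bonds form, C8-C3 and C5-C4, and they close the ring. Now look at the drawn double bonds: C6-C5 drops to a single bond, C8-C1 drops to a single bond, C3-C4 drops to a single bond, and C1-C6 rises to a double bond. Does any pair of atoms lose its connection? None does. And what sits at the reacting atoms? C5 carries a methoxy group, C8 a methyl group and C4 the cyano group, while C3 is a methylene end. C5, C8 and C4 are stereocentres in the product, each with its configuration as drawn, and the transition state is endo, with the cyano group as reference group.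

The class is one in which two molecules become one; a single level serves throughout, B3LYP-D3(BJ)/def2-SVP in the gas phase, for geometries and harmonic frequencies too; both reaction energies are differences between the separate, relaxed molecules of the two sides, product side less reactant side; each species counts as an ideal gas at 1 atm, 298.15 K. This step has an electronic reaction energy of -37.7 kcal/mol; in free energy it stands at -19.2 kcal/mol: a correction of +18.5 kcal/mol. The entropy term alone comes to +14.8 kcal/mol: the product is one molecule where two moved and turned freely, and that motion is now vibration; zero-point energy and thermal enthalpy make up the other +3.7 kcal/mol of the correction. Across all classes, over 22,021 computed steps in which two molecules become one (none larger than 28 non-hydrogen atoms), +18.1 kcal/mol is the median correction, and from +16.1 kcal/mol to +19.7 kcal/mol lie four in five; for a similar step of a class not counted here: add 18.1 kcal/mol to its electronic reaction energy; margin 2.0 kcal/mol. That count is mostly of cycloadditions, though, and a whole class of any kind can lie outside its margin, often at about 15 kcal/mol. Set apart as this class, 4,078 counted steps show a median correction of +18.9 kcal/mol, with +17.3 kcal/mol to +19.7 kcal/mol for four in five; this step lies inside that range. For a further step of the class: add 18.9 kcal/mol to its electronic reaction energy to obtain the one in free energy; margin 1.6 kcal/mol, that range's farthest reach from its median; it is the correction's spread that the margin measures: how accurate the reaction energy is at this level is another matter. Here the rule by the count of molecules yields -19.6 kcal/mol and the calculation -19.2 kcal/mol: a gap of 0.4 kcal/mol, inside that rule's margin of 2.0 kcal/mol. The class's rule on this step: -37.7 kcal/mol plus 18.9 kcal/mol gives -18.8 kcal/mol, 0.4 kcal/mol from the computed -19.2 kcal/mol, inside the class's margin of 1.6 kcal/mol; the two estimates are equally close.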